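The bonds to be made in `O=[C:7]=[C:5](Cl)Cl.COC(OC)[C:4]#[C:8]C(F)(F)F>>COC(OC)[C:4]1=[C:8](C(F)(F)F)[C:7](=O)[C:5]1(Cl)Cl` are C5-C4 and C7-C8. As drawn, from left to right, this step is a [2+2] cycloaddition of a ketene with an alkyne to a cyclobutenone.

The left-hand molecule, `O=[C:7]=[C:5](Cl)Cl`, is dichloroketene: a chain of oxygen, C7 and C5 joined by two consecutive double bonds, with C5 as the terminal carbon and two chlorine atoms as its substituents. C7 has two neighbours here, the oxygen and C5. The partner, `COC([C:4]#[C:8]C(F)(F)F)OC`, is an internal alkyne built around the triple bond C8-C4, and its two ends carry different groups. C8 bears a trifluoromethyl group; C4 bears a dimethoxymethyl group, whose central carbon holds one hydrogen and two methoxy groups. Neither alkyne carbon has a hydrogen of its own.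

On the product side stands `COC(OC)[C:4]1=[C:8](C(F)(F)F)[C:7](=O)[C:5]1(Cl)Cl`, a single molecule with a four-membered carbon ring made up of C4, C8, C7 and C5. In this ring C5, with its two chlorine atoms, stands next to C4 and its dimethoxymethyl group, and the carbonyl carbon C7 stands next to C8 and its trifluoromethyl group. C5-C7 drops to a single bond, and C8-C4, a triple bond in the alkyne, is the double bond of the ring. C7 has three neighbours in the product: the oxygen, C5 and C8. C5 has four: the two chlorine atoms, C7 and C4.

The two levels differ in how the energy is computed, not in the structures: the geometries are those of B3LYP-D3(BJ)/def2-SVP; all energies are electronic energies in the gas phase; a reaction energy is the difference between the separate, relaxed molecules of the two sides. From M06-2X/def2-TZVP to ωB97M-V/def2-TZVP this step's reaction energy goes from -53.8 kcal/mol to -58.3 kcal/mol, a shift of -4.5 kcal/mol. Within the class, over 108 counted steps, the shift has a median of -3.8 kcal/mol, eight of ten from -4.7 kcal/mol to -2.8 kcal/mol; this step is among those counted and lies inside that span. For a further step of this class, the estimate of the reaction energy at ωB97M-V/def2-TZVP is the value at M06-2X/def2-TZVP less 3.8 kcal/mol, allowing 1.0 kcal/mol, that span's farthest reach from its median; the margin tells how well the one level can stand in for the other in this class, not how accurate either is. For this step the rule yields -53.8 kcal/mol less 3.8 kcal/mol, that is -57.6 kcal/mol; at ωB97M-V/def2-TZVP the calculation gives -58.3 kcal/mol; the two values lie 0.7 kcal/mol apart, inside the margin; taken over unchanged, the value at M06-2X/def2-TZVP would lie 4.5 kcal/mol from the one at ωB97M-V/def2-TZVP.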